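The step is drawn as `Fc1c(F)c(F)c(/[CH:4]=[O+:2]/[BH3-:3])c(F)c1F>>Fc1c(F)c(F)c([CH2:4][O:2][BH2:3])c(F)c1F`. The step drawn here, read from left to right, is a hydride shift from boron to carbon in the Lewis adduct of a borane and a carbonyl compound.

On the left stands the adduct of borane with pentafluorobenzaldehyde. C4 is the carbonyl carbon: it carries one hydrogen, a double bond to O2 and a ring of six carbons. Each of the five remaining ring positions bears fluorine, including the two ring carbons that flank the point of attachment. O2 stands between C4 and B3 and has a formal positive charge. B3 has a formal negative charge and carries three hydrogens, among them H3. C4 has three neighbours in the adduct, and B3 has four. On the right stands the product, in which O2 joins the methylene carbon C4 to a boron with two hydrogens. C4 has four neighbours there, and B3 has three. Neither O2 nor B3 has a formal charge in this structure. The new bond H3-C4 forms, and B3-H3 breaks. C4-O2 drops to a single bond.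

The level is B3LYP-D3(BJ)/def2-SVP throughout, and the kind of energy is electronic; as its zero a barrier has the reactant at its lowest located minimum; a solvent model enters by single points alone, on the geometries optimised in the gas phase. This step's barrier stands at 15.4 kcal/mol in the gas phase and at 17.2 kcal/mol in a conductor-like polarizable continuum model of toluene, and the shift is +1.8 kcal/mol. In the class as counted, 257 steps, this change of medium moves the barrier by +1.5 kcal/mol in the median; +1.1 kcal/mol to +1.9 kcal/mol covers eight of ten steps; this step is one of the counted; it lies within that span. If a further step of this class is in question, its barrier in the gas phase plus 1.5 kcal/mol stands for the one in the conductor-like model of toluene; the margin on that is 0.4 kcal/mol, the farthest that the span runs from its median; the margin takes up the spread of the shift: how near a continuum model comes to a real solvent is another matter. Taking this step as the case, 15.4 kcal/mol plus 1.5 kcal/mol is 16.9 kcal/mol, beside 17.2 kcal/mol computed in the conductor-like model of toluene, a distance of 0.3 kcal/mol, inside the margin; the barrier in the gas phase, left as it is, lies 1.8 kcal/mol from the value computed in the conductor-like model of toluene.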